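`C/[N:5]=[N+:1](\C)[N-:7]c1ccccc1.FC(F)(F)[C:4]#[CH:9]>>C[N:5]1[N:1](C)[N:7](c2ccccc2)[CH:9]=[C:4]1C(F)(F)F`

`C/[N:5]=[N+:1](\C)[N-:7]c1c(F)c(F)c(F)c(F)c1F.FC(F)(F)[C:4]#[CH:9]>>C[N:5]1[N:1](C)[N:7](c2c(F)c(F)c(F)c(F)c2F)[CH:9]=[C:4]1C(F)(F)F`

Read from left to right, both reactions drawn here are of one class: each is a 1,3-dipolar cycloaddition of an azimine to an alkyne.

Same in both members: the alkyne, and the methyl groups on the three-nitrogen chain that meets it. The alkyne is a terminal one: C9 carries a hydrogen and C4 carries a trifluoromethyl group. The azimine is an open chain running N5, N1, N7. N5 has a methyl group and is drawn double-bonded to N1. N1 has the other methyl group and the formal plus charge. N7 has the formal minus charge and an aryl ring.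

Bond changes, identical for the phenyl member and the pentafluorophenyl member: two bonds form, N5-C4 and N7-C9, one at each end of the chain. Note to self: the N5 end goes to the carbon with the trifluoromethyl group, the N7 end to the carbon with the hydrogen. No bond is drawn as breaking outright. N5-N1 drops to a single bond, and C4-C9 drops to a double bond.

The one changed group is the aryl ring on N7. The phenyl member has a plain phenyl ring there. The pentafluorophenyl member has fluorine in place of all five ring hydrogens. Either way the ring is bonded directly to N7, an atom that gains a new bond, and its own carbons take no part in the bond changes.

Each product is a neutral ring of five atoms, three nitrogens in a row and two carbons, with every substituent on the atom that carried it in the reactants.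

No structure is optimised anew in the solvent model: the geometries are the gas-phase ones; at 1.0 kcal/mol or less a gap counts as too close to call; both members' barriers are counted from the separated molecules; all barriers here are electronic energies from one level, B3LYP-D3(BJ)/def2-SVP.

The barriers in the gas phase are 6.7 kcal/mol for the phenyl member and 5.1 kcal/mol for the pentafluorophenyl member: the pentafluorophenyl member has the lower barrier, by 1.6 kcal/mol.

In a conductor-like polarizable continuum model of acetonitrile the calculation gives 9.4 kcal/mol for the phenyl member and 9.1 kcal/mol for the pentafluorophenyl member; with 0.3 kcal/mol between the two, the barriers are too close to call.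

The barriers move by +2.7 kcal/mol for the phenyl member and by +4.0 kcal/mol for the pentafluorophenyl member between the gas phase and the conductor-like model of acetonitrile; with its sign, as the pentafluorophenyl member's barrier less the phenyl member's, the gap reads -1.6 kcal/mol and then -0.3 kcal/mol: a move of 1.3 kcal/mol.

For the 354 pairs counted in this class, which 297 reactions make up, a barrier's move has a median size of 3.7 kcal/mol, a gap's move one of 1.1 kcal/mol, and eight of ten gaps move by no more than 2.1 kcal/mol; 213 of the pairs have a gap that is called in the gas phase: in the conductor-like model of acetonitrile the order is kept in 173 of these, turned round in 2 and too close to call in 38; this pair is among those counted.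

If a further pair of this class is in question, take the gap in the gas phase as the estimate of the gap in the conductor-like model of acetonitrile, usually to within 2.1 kcal/mol; the barriers themselves move at least twice as far: 3.7 kcal/mol in the median against 1.1 kcal/mol; these numbers leave aside how near the continuum model comes to the truth.

This pair's gap moves by 1.3 kcal/mol, within the allowance of 2.1 kcal/mol; the order of the two is called in the gas phase and too close to call in the conductor-like model of acetonitrile.

How often such an estimate holds was counted on some computed cases of the class; for further cases it may hold less often.

With the geometries unchanged, a better level, ωB97M-V/def2-TZVP, gives gas-phase barriers of 10.4 kcal/mol for the phenyl member and 11.8 kcal/mol for the pentafluorophenyl member. By those values the phenyl member has the lower barrier, the reverse of the order found above. In acetonitrile, by the same solvent shifts as above, they become 13.1 kcal/mol for the phenyl member and 15.8 kcal/mol for the pentafluorophenyl member, so there the phenyl member has the lower barrier.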